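The question: what is the barrier of the step `C[N:5]1[C:3](=[O:9])[C:2](=O)[C:4](Cl)=[C:1]1c1cc(F)cc(F)c1>>C/[N:5]=[C:1](\c1cc(F)cc(F)c1)[C:4](Cl)=[C:2]=O.[C-:3]#[O+:9]`, given that one saddle point can be quoted as several numbers?

The reactant is built on a five-membered ring of one nitrogen and four carbons. N5 carries a methyl group and is bonded to C3 and C1. C3 and C2 are adjacent carbonyl carbons, and C3 holds O9. C4 carries the chlorine, and C1 carries a phenyl ring with two fluorine atoms. The two bonds to C3 in the ring, N5-C3 and C3-C2, break, so the ring opens and C3 leaves with O9 as carbon monoxide. In the open chain as drawn, N5-C1 rises to a double bond, C2-C4 rises to a double bond and C4-C1 drops to a single bond, while in the carbon monoxide C3-O9 rises to a triple bond.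

The step drawn here, read from left to right, is a loss of carbon monoxide from a pyrrole-2,3-dione to an imidoylketene.

How high does the saddle point stand above the reactant? How far does that number move with the kind of energy, and how far with the level of theory? Where does the step end?

Energies are given in electronic energy at ωB97M-V/def2-TZVP//B3LYP-D3(BJ)/def2-SVP in the gas phase, unless something else is named, and a barrier is counted from the reactant at its lowest located minimum. Starting from the bare electronic energy, the calculation finds a 46.9 kcal/mol barrier in electronic energy above the reactant at its lowest located minimum at ωB97M-V/def2-TZVP//B3LYP-D3(BJ)/def2-SVP in the gas phase.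

The kinds of energy come next, one term at a time. Zero-point energy is the energy of vibration that a molecule keeps even in its lowest vibrational state. With this term included, the step has a 43.2 kcal/mol barrier in electronic energy with zero-point energy above the reactant at its lowest located minimum at ωB97M-V/def2-TZVP//B3LYP-D3(BJ)/def2-SVP in the gas phase. The enthalpy brings a 44.1 kcal/mol barrier in enthalpy above the reactant at its lowest located minimum at ωB97M-V/def2-TZVP//B3LYP-D3(BJ)/def2-SVP in the gas phase. The harmonic treatment of the free energy yields a 41.3 kcal/mol barrier in free energy (harmonic, 1 atm) above the reactant at its lowest located minimum at ωB97M-V/def2-TZVP//B3LYP-D3(BJ)/def2-SVP in the gas phase. Handling the low modes separately yields a 42.0 kcal/mol barrier in free energy (low modes after Grimme, 1 atm) above the reactant at its lowest located minimum at ωB97M-V/def2-TZVP//B3LYP-D3(BJ)/def2-SVP in the gas phase. The standard state is the remaining choice among the kinds of energy. With the other standard state, the harmonic treatment arrives at a 41.3 kcal/mol barrier in free energy (harmonic, 1 M) above the reactant at its lowest located minimum at ωB97M-V/def2-TZVP//B3LYP-D3(BJ)/def2-SVP in the gas phase. The low-mode treatment arrives at a 42.0 kcal/mol barrier in free energy (low modes after Grimme, 1 M) above the reactant at its lowest located minimum at ωB97M-V/def2-TZVP//B3LYP-D3(BJ)/def2-SVP in the gas phase.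

Now the geometries stay fixed, and only the method for the electronic energy changes. The barrier in electronic energy above the reactant at its lowest located minimum in the gas phase, always with the saddle point and the minima on both sides as optimised at B3LYP-D3(BJ)/def2-SVP, comes to 49.9 kcal/mol at B3LYP-D3(BJ)/def2-SVP, 48.3 kcal/mol at B3LYP/6-31G(d), 44.8 kcal/mol at B3LYP-D3(BJ)/def2-TZVP, 53.6 kcal/mol at PBE0-D3(BJ)/def2-TZVP and 46.9 kcal/mol at ωB97M-V/def2-TZVP. Each of these can also be set against the level of the geometries. The comparisons run one by one. In the opening comparison, in electronic energy in the gas phase, the change from B3LYP-D3(BJ)/def2-SVP to B3LYP/6-31G(d)//B3LYP-D3(BJ)/def2-SVP lowers the barrier, counted from the reactant at its lowest located minimum, by 1.6 kcal/mol. In the second comparison, in electronic energy in the gas phase, the change from B3LYP-D3(BJ)/def2-SVP to B3LYP-D3(BJ)/def2-TZVP//B3LYP-D3(BJ)/def2-SVP lowers the barrier, counted from the reactant at its lowest located minimum, by 5.1 kcal/mol. In the third comparison, in electronic energy in the gas phase, the change from B3LYP-D3(BJ)/def2-SVP to PBE0-D3(BJ)/def2-TZVP//B3LYP-D3(BJ)/def2-SVP raises the barrier, counted from the reactant at its lowest located minimum, by 3.7 kcal/mol.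

The step leads to the imidoylketene `C/N=C(/C(Cl)=C=O)c1cc(F)cc(F)c1` and carbon monoxide `[C-]#[O+]`. The step carries a reaction energy of 42.1 kcal/mol in electronic energy between the minima at the two ends of the path at B3LYP-D3(BJ)/def2-SVP in the gas phase. It also has a reaction energy of 33.2 kcal/mol in electronic energy between the minima at the two ends of the path at ωB97M-V/def2-TZVP//B3LYP-D3(BJ)/def2-SVP in the gas phase.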